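Look at what sits on the reacting atoms, and start with `C[CH:7]=O`. Its C7 carries a methyl group, a doubly bonded oxygen and the hydrogen H7. Now take the other partner, `C=[C:6]=[C:8](C)N`. What sits on C8? A methyl group, an amino group and a double bond to C6. And on C6? Two double bonds and nothing else: one to C8, one to a methylene end. Written as one line, the whole change is `C[CH:7]=O.C=[C:6]=[C:8](C)N>>C=[CH:6][C@:8](C)(N)[C:7](C)=O`.

Read across the arrow and you can see what must happen to the bonds. H7 leaves C7 and sits on C6 in `C=[CH:6][C@:8](C)(N)[C:7](C)=O`, so C7-H7 breaks and C6-H7 forms. C7 stays with its methyl group and its oxygen and is joined to C8, so C8-C7 forms as well. C8-C6 drops to a single bond. You have two bonds that form and one that breaks. C8 now has four neighbours: its methyl group, its amino group, C6 and C7. The methylene end keeps its double bond to C6. At the transition state the reacting atoms form a ring of four atoms: C6, C8, C7 and H7.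

What is open? Where on the path does the transition state lie, how high is it, and do the bonds change together or one after the other? The structures leave these questions to the calculation, so let us walk the path from the reactant end to the product end.

You need two conventions for the walk. Unless something else is named, an energy here is an electronic energy at B3LYP-D3(BJ)/def2-SVP in the gas phase, and a barrier is counted from the complex of the two partners. For the bonds, the bond orders are of Wiberg's kind, in the IAO basis.

Where does the transition state lie? The transition state comes at 45% of the stretch of the path in which the bonds change, and judged by how far the bond changes have come, the transition state is central. Now look around the ring of four atoms at that saddle point. There, at 45% of the stretch of the path in which the bonds change the electronic energy at B3LYP-D3(BJ)/def2-SVP in the gas phase is 58.9 kcal/mol above the complex of the two partners, with C6-H7 at 1.50 Å (bond order 0.29), C8-C7 at 1.91 Å (0.50), C7-H7 at 1.28 Å (0.54). How high is the climb? This step has a barrier in electronic energy above the complex of the two partners at B3LYP-D3(BJ)/def2-SVP in the gas phase that comes to 58.9 kcal/mol, and beside it stands a barrier in electronic energy above the complex of the two partners at ωB97M-V/def2-TZVP//B3LYP-D3(BJ)/def2-SVP in the gas phase that comes to 59.9 kcal/mol.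

Which of the two new bonds has come further at the saddle point? C8-C7 is further along than C6-H7 at the transition state. And do the bonds change together or one after the other? The path runs in one stage. Bond by bond, C8-C7 reaches half of its change at 43% of the stretch of the path in which the bonds change, C6-H7 reaches half of its change at 52% of that stretch, and C7-H7 reaches half of its change at 49% of that stretch.

Move on along the path now, and look at the same three bonds once more, with your eye on H7 and on the new link to C8. At 99% of the stretch of the path in which the bonds change the electronic energy at B3LYP-D3(BJ)/def2-SVP in the gas phase is 4.7 kcal/mol above the complex of the two partners, with C6-H7 at 1.10 Å (bond order 0.88), C8-C7 at 1.62 Å (0.87), C7-H7 at 1.85 Å (0.04). The point at 99% of that stretch is not the path's end: its energy stands 33.4 kcal/mol above the minimum at the product end of the path. The step comes with a -28.7 kcal/mol reaction energy in electronic energy between the minima at the two ends of the path at B3LYP-D3(BJ)/def2-SVP in the gas phase.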